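Notes to self, starting at the reactant end of the path, where every bond is still as drawn. The reaction: `CC(=O)c1ccc(/[CH:8]=[CH:7]/[CH2:4][SiH3:5])cc1>>CC(=O)c1ccc([C@@H:8]([CH:7]=[CH2:4])[SiH3:5])cc1`. The step drawn here, read from left to right, is a 1,3-silyl shift of an allylsilane.

Take the left side atom by atom. The molecule is a benzene ring with two groups para to each other: an acetyl group and a three-carbon chain. C8 is the chain carbon attached to the ring, and it carries one hydrogen. C7 is the middle carbon of the chain, also with one hydrogen. C7-C8 is the double bond of the reactant, drawn trans. C4 is the end carbon of the chain, a methylene, and it bears the silyl group: Si5 with its three hydrogens. So silicon has one carbon neighbour on this side, and that is C4.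

Now the right side. Si5 stands on C8. That carbon bears four different groups: its hydrogen, the silyl group, the substituted benzene ring and a vinyl group, and the product is drawn with a defined configuration at C8. The vinyl group is made of C7 and C4, with C4 now a terminal methylene.

Four bonds change in this one step. Si5-C8 forms. Si5-C4 breaks. C4-C7 rises to a double bond. C7-C8 drops to a single bond. Counting hydrogens on both sides: three on Si5, two on C4, one on C7, one on C8. The silyl group is the moving part, going from one end of the three-carbon unit C4, C7, C8 to the other end.

What do the reacting atoms carry? C8 has the ring directly attached, and the acetyl group stands on the ring carbon para to that attachment point. C7 has a hydrogen as its one substituent outside the chain. C4 has only hydrogens beside its bonds to C7 and Si5. Si5 has only hydrogens beside its bond to carbon. The acetyl group and the ring appear identically on both sides of the reaction.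

How far a bond has come means the share that it has made of its change in Wiberg bond order between the path's two ends; energies are electronic, at B3LYP-D3(BJ)/def2-SVP, in the gas phase, counted from the minimum at the reactant end of the path. The barrier comes to 47.1 kcal/mol, the reaction energy to +6.6 kcal/mol. The saddle point has Si5-C8 at 2.35 Å (bond order 0.24) and Si5-C4 at 2.43 Å (bond order 0.20). The 45 steps of its class, computed alike, have a median of 52% for how far the two forming and breaking bonds have come at the saddle point, and eight of ten lie between 50% and 54%; here it is 53% on the mean: this step lies at the upper edge of that span, within a point of its end. Cut in two at their median reaction energy, +4.2 kcal/mol, these steps part so: the less uphill half has its saddle points at a median of 51%, the other half at 53%: in this class the bonds have come less far at the saddle points of the less uphill steps; this step is of the more uphill half. Three classes, computed alike and ordered by their median reaction energies, each with that median and, behind it, the median of how far the bonds have come at its saddle points: a 1,3-dipolar cycloaddition of a nitrile imine to an alkyne, 151 steps: -107.7 kcal/mol, 15%; a loss of carbon dioxide from a beta-lactone ([2+2] cycloreversion to an alkene), 167 steps: -14.9 kcal/mol, 59%; this step's class, 45 steps: +4.2 kcal/mol, 52%. In 0 of every 100 steps of this step's class the bond that stands in Si5-C8's place is further along at the saddle point than the one in Si5-C4's, in 100 the other way round; in 0 the two are level or no call can be made; in this step Si5-C4 is the further along. Within 2 points of the median of this step's class: there lie eight of ten or more of its steps, and so much a next step of the class has to allow for; less far the less uphill that next step is.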